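Reading `[CH:5]#[N+:3][CH2-:4].CS/[CH:9]=[CH:6]/C>>CS[C@H:9]1[CH2:4][N:3]=[CH:5][C@@H:6]1C`, the bonds to make are C5-C6 and C4-C9. The step drawn here, read from left to right, is a 1,3-dipolar cycloaddition of a nitrile ylide to an alkene. No bond breaks outright: C6-C9 drops to a single bond, and the carbon-nitrogen triple bond of the ylide becomes a carbon-nitrogen double bond between N3 and C5. The left side holds two molecules. The ylide is a chain of three heavy atoms: C5 carries one hydrogen and is bonded to N3, which has a formal plus charge, and N3 is bonded to the methylene end C4, which has a formal minus charge. The alkene has a methyl group on C6 and a methylthio group on C9, trans across the double bond, and each of these carbons carries one hydrogen. The right side holds one neutral molecule, a five-membered ring of C4, N3, C5, C6 and C9. In that ring, C6 and C9 are stereocentres as drawn. The energies are electronic, in the gas phase; a reaction energy is the difference between the separate, relaxed molecules of the two sides; one set of geometries, optimised at B3LYP-D3(BJ)/def2-SVP, serves both levels. From M06-2X/def2-TZVP to ωB97M-V/def2-TZVP this step's reaction energy goes from -71.7 kcal/mol to -75.2 kcal/mol: a shift of -3.5 kcal/mol. For this class (262 counted steps), the shift has its median at -3.8 kcal/mol; -4.3 kcal/mol to -3.4 kcal/mol holds eight of ten; among those counted, this step lies inside that span. With a further step of this class in hand, take 3.8 kcal/mol off the value at M06-2X/def2-TZVP, and the result estimates its reaction energy at ωB97M-V/def2-TZVP, usually to within 0.5 kcal/mol (how far the span above reaches from its median); it is the shift's spread that the margin measures: how near either level comes to the true value is another matter. Worked on this step, -71.7 kcal/mol less 3.8 kcal/mol makes -75.5 kcal/mol; the value computed at ωB97M-V/def2-TZVP is -75.2 kcal/mol; the difference, 0.3 kcal/mol, is inside the margin.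

How often such an estimate holds was counted on some computed cases of the class; for further cases it may hold less often.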